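The groups at the reacting atoms can be read straight off the drawing: `F[C:1][F:3].CC(C)(Oc1ccccc1)[C:6]#[CH:8]>>CC(C)(Oc1ccccc1)[C:6]1=[CH:8][C@@:1]1(F)[F:3]`. The step drawn here, read from left to right, is an addition of a singlet carbene to an alkyne (a cyclopropene forms).

On the left stands the carbene. Its carbon, C1, carries two fluorine atoms, one of them labelled F3, and it has no hydrogen and no carbon neighbour. The partner is a terminal alkyne, with C6 as its inner carbon and C8 as its outer one. C8 bears one hydrogen. C6 is joined to a carbon that bears two methyl groups and a phenoxy group, and that carbon has no hydrogen of its own. The phenoxy oxygen is therefore two bonds away from C6, and the benzene ring stands beyond that oxygen. Read as drawn, the two ends of the triple bond carry very different things: a hydrogen at C8, and a branched carbon with oxygen on it at C6.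

Two new bonds are needed, and both start from C1. C1-C8 forms, and C1-C6 forms in the same step. C8-C6, a triple bond in the alkyne, drops to a double bond. The methyl groups, the ether oxygen and the benzene ring are drawn alike on both sides of the arrow.

The product holds a new three-membered ring of carbon atoms with a double bond in it. The two fluorine atoms now sit on the ring carbon C1, which is the saturated corner of that ring.

Both barriers are electronic energies in the gas phase, counted from the separated molecules, on geometries from B3LYP-D3(BJ)/def2-SVP. +1.6 kcal/mol: by so much this step's barrier moves from M06-2X/def2-TZVP, 12.3 kcal/mol, to ωB97M-V/def2-TZVP, 13.9 kcal/mol. Over 30 steps of the class, computed alike, that change has a median of +1.6 kcal/mol; its middle eight tenths run from +0.9 kcal/mol to +1.8 kcal/mol: this step lies inside that span. The barrier at M06-2X/def2-TZVP with the class's median added came within 0.7 kcal/mol of the barrier at ωB97M-V/def2-TZVP in eight of ten or more of these steps: allow for as much on a next step of the class. For this step the sum is 13.9 kcal/mol and the barrier at ωB97M-V/def2-TZVP 13.9 kcal/mol: 0.0 kcal/mol apart, within the allowance; taken as it is, the barrier at M06-2X/def2-TZVP misses that at ωB97M-V/def2-TZVP by 1.6 kcal/mol; this step is itself among the 30 steps counted.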